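`O=[C:8]=[CH2:4].CCO[CH:7]=[CH2:1]`

Which groups sit on the reacting atoms, as the two molecules are drawn? In one molecule a methylene end, C4, is doubly bonded to C8, and C8 carries a doubly bonded oxygen as its one other partner. In the other a methylene end, C1, is doubly bonded to C7, and C7 carries one hydrogen and an ethoxy group, attached through the ether oxygen. The reaction as drawn is `O=[C:8]=[CH2:4].CCO[CH:7]=[CH2:1]>>CCO[C@@H:7]1[CH2:4][C:8](=O)[CH2:1]1`. As drawn, from left to right, this step is a [2+2] cycloaddition of a ketene with an alkene to a cyclobutanone.

Which molecule is which? The ketene is `[CH2:4]=[C:8]=O`, with C4 and C8 as its two reacting carbons. The alkene is `[CH2:1]=[CH:7]OCC`, with C1 and C7 as its two reacting carbons.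

Which atoms become joined? The methylene carbon of the ketene, C4, meets the alkene carbon that bears the ethoxy group, C7, and the new bond C4-C7 forms. The carbonyl carbon of the ketene, C8, meets the methylene end of the alkene, C1, and the new bond C8-C1 forms. Two bonds form, and each of them links one molecule to the other.

What becomes of the double bonds between the reacting carbons? C4-C8 drops to a single bond, and C1-C7 drops to a single bond. Neither pair of atoms comes apart, and nothing leaves either molecule.

What is new in the product? It holds a ring of four carbons. C4 and C1 are now ring methylene groups, each linking C7 to C8. C8 bears the ketone oxygen, and C7 bears the ethoxy group and its hydrogen.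

On geometries from B3LYP-D3(BJ)/def2-SVP throughout: electronic energies in the gas phase, with barriers from the separated molecules. 16.9 kcal/mol at B3LYP-D3(BJ)/def2-SVP, 19.5 kcal/mol at B3LYP-D3(BJ)/def2-TZVP: this step's barrier moves by +2.6 kcal/mol between the two. For that change the class's median is +2.9 kcal/mol over 86 steps computed alike; eight of ten lie between +2.0 kcal/mol and +4.0 kcal/mol; this step lies inside that span. The barrier at B3LYP-D3(BJ)/def2-SVP with the class's median added came within 1.1 kcal/mol of the barrier at B3LYP-D3(BJ)/def2-TZVP in eight of ten or more of these steps: allow for as much on a next step of the class. For this step the sum is 19.8 kcal/mol and the barrier at B3LYP-D3(BJ)/def2-TZVP 19.5 kcal/mol: 0.3 kcal/mol apart, within the allowance.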